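`CC(=O)/[CH:2]=[N+:8](/C)[O-:9].COC(=O)CC[C:6]#[CH:4]>>COC(=O)CC[C:6]1=[CH:4][O:9][N:8](C)[C@@H:2]1C(C)=O`

`CC(=O)/[CH:2]=[N+:8](/C)[O-:9].CCCC[C:6]#[CH:4]>>CCCC[C:6]1=[CH:4][O:9][N:8](C)[C@@H:2]1C(C)=O`

The two reactions shown share their class: either one, taken from left to right as drawn, is a 1,3-dipolar cycloaddition of a nitrone to an alkyne.

One group separates the two reactions: the (methoxycarbonyl)methyl member carries a (methoxycarbonyl)methyl group where the propyl member carries a propyl group. On the left-hand side of each reaction stand two separate molecules. One is the nitrone, common to both members, with C2 doubly bonded to N8, an acetyl group and a hydrogen on C2, and a methyl group and O9 on N8; N8 bears a positive and O9 a negative formal charge. The other is a terminal alkyne, with the triple bond C6-C4, a hydrogen on C4 and a carbon chain on C6. On the right-hand side of each reaction stands one molecule with a ring of five atoms: C2, C6, C4, O9 and N8. The new bonds, in both members, are C2-C6 and O9-C4. C2-N8 drops to a single bond, and C6-C4 stands as a double bond in the ring. The formal charges on N8 and O9 are gone. The chain on C6 begins with a methylene carbon, and the changed group is attached to that methylene. It sits on no atom whose bonds change and next to none: one carbon lies between it and C6, in the left-hand alkyne and in the right-hand ring alike.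

For both members the reaction energy is taken between the separate, relaxed molecules of the two sides, right-hand side less left-hand side; the four numbers rest on the structures optimised in the gas phase; lower means more negative or less positive, and a lower member is named only where the two differ by more than 1.0 kcal/mol; the reaction energies compared are electronic ones, from the single level B3LYP-D3(BJ)/def2-SVP.

The (methoxycarbonyl)methyl member's reaction energy in the gas phase amounts to -49.9 kcal/mol, the propyl member's to -47.3 kcal/mol, so that the (methoxycarbonyl)methyl member lies 2.6 kcal/mol lower.

The reaction energies in a conductor-like polarizable continuum model of toluene are -46.5 kcal/mol (the (methoxycarbonyl)methyl member) and -44.6 kcal/mol (the propyl member): a difference of 1.9 kcal/mol, and the (methoxycarbonyl)methyl member lies lower.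

Subtracting the (methoxycarbonyl)methyl member's reaction energy from the propyl member's gives the energy of a formal exchange: the propyl member's reaction forwards, the (methoxycarbonyl)methyl member's backwards.

On going from the gas phase to the conductor-like model of toluene the reaction energy of the (methoxycarbonyl)methyl member shifts by +3.4 kcal/mol, the one of the propyl member by +2.7 kcal/mol; the difference was +2.6 kcal/mol and becomes +1.9 kcal/mol: a change of 0.7 kcal/mol.

In this class, where 482 pairs of 461 reactions are counted, by size, reaction energies shift by 2.9 kcal/mol in the median and differences change by 0.2 kcal/mol; eight in ten differences change by no more than 0.5 kcal/mol; of 315 pairs with a lower member in the gas phase, that member is still the lower in the conductor-like model of toluene in 299, the other one in none, and the call is too close in 16; this pair was itself counted for the class.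

Looking ahead to the next pair of this class, take the difference as it stands in the gas phase and use that value in the conductor-like model of toluene: eight pairs out of ten stay within 0.5 kcal/mol; of the 315 ranked pairs the ranking survives in 299; for a single reaction energy the median shift is 2.9 kcal/mol: at least twice a difference's 0.2 kcal/mol; the counts compare one setting with the other and give no verdict on the continuum model.

The rule, applied to this pair, misses by 0.7 kcal/mol, outside the 0.5 kcal/mol allowed; in the gas phase as in the conductor-like model of toluene, the lower reaction energy belongs to the (methoxycarbonyl)methyl member.

How often such an estimate holds was counted on some computed cases of the class; for further cases it may hold less often.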